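For the step `N#C[C:4]([CH:9]=[CH2:6])=[CH2:5].C[C:3](C1CC1)=[S:2]>>C[C@@:3]1(C2CC2)[CH2:5][C:4](C#N)=[CH:9][CH2:6][S:2]1`, what barrier and what reaction energy does each level of theory give on one set of optimised geometries, and how far does each barrier lie from the value at the level of the geometry?

At the saddle point the reacting atoms form a ring of six atoms: C3, C5, C4, C9, C6 and S2. Its shape is endo, with the cyclopropyl group as the reference group. In the drawn structures, C4 carries the cyano group, while C3 carries a methyl group and the cyclopropyl group and is double-bonded to S2. Two new bonds form, C5-C3 and C6-S2. C3-S2 drops to a single bond, as do C5-C4 and C9-C6, and C4-C9 rises to a double bond. As drawn, from left to right, this step is a hetero-Diels-Alder reaction of a diene with a thiocarbonyl compound.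

The saddle point and the minima on both sides were optimised at B3LYP-D3(BJ)/def2-SVP in the gas phase, and every other level is a single point on those geometries. How high is the barrier at the level of the optimisation, and what do the other levels give? The setting, unless another is named: electronic energy, B3LYP-D3(BJ)/def2-SVP, the gas phase, with a barrier measured from the separated molecules.

For the optimised saddle point, the calculation finds a barrier of 7.5 kcal/mol at B3LYP-D3(BJ)/def2-SVP in the gas phase, in electronic energy, above the separated molecules. A change of basis set brings a barrier of 8.1 kcal/mol at B3LYP-D3(BJ)/6-31G(d)//B3LYP-D3(BJ)/def2-SVP in the gas phase, in electronic energy, above the separated molecules. Next comes a barrier of 6.4 kcal/mol at PBE0-D3(BJ)/def2-SVP//B3LYP-D3(BJ)/def2-SVP in the gas phase, in electronic energy, above the separated molecules. The third single point yields a barrier of 11.2 kcal/mol at M06-2X/6-31G(d)//B3LYP-D3(BJ)/def2-SVP in the gas phase, in electronic energy, above the separated molecules. The last of the series is a barrier of 14.7 kcal/mol at ωB97X-D/6-311+G(d,p)//B3LYP-D3(BJ)/def2-SVP in the gas phase, in electronic energy, above the separated molecules.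

Now the reaction energies, in the same order of levels. The step to the product comes out with a reaction energy of -34.6 kcal/mol at B3LYP-D3(BJ)/def2-SVP in the gas phase, in electronic energy, between the separate, relaxed molecules of the two sides. The change of basis set brings a reaction energy of -33.9 kcal/mol at B3LYP-D3(BJ)/6-31G(d)//B3LYP-D3(BJ)/def2-SVP in the gas phase, in electronic energy, between the separate, relaxed molecules of the two sides. Next stands a reaction energy of -44.0 kcal/mol at PBE0-D3(BJ)/def2-SVP//B3LYP-D3(BJ)/def2-SVP in the gas phase, in electronic energy, between the separate, relaxed molecules of the two sides. The third single point yields a reaction energy of -39.2 kcal/mol at M06-2X/6-31G(d)//B3LYP-D3(BJ)/def2-SVP in the gas phase, in electronic energy, between the separate, relaxed molecules of the two sides. The series closes with a reaction energy of -37.1 kcal/mol at ωB97X-D/6-311+G(d,p)//B3LYP-D3(BJ)/def2-SVP in the gas phase, in electronic energy, between the separate, relaxed molecules of the two sides.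

What remains is the distance of each barrier from the value at the level of the optimisation. Take the change of basis set to begin with: going from B3LYP-D3(BJ)/def2-SVP to B3LYP-D3(BJ)/6-31G(d)//B3LYP-D3(BJ)/def2-SVP, in electronic energy in the gas phase, moves the barrier, counted from the separated molecules, by 0.6 kcal/mol: the two values count as about the same. As for the next level, going from B3LYP-D3(BJ)/def2-SVP to PBE0-D3(BJ)/def2-SVP//B3LYP-D3(BJ)/def2-SVP, in electronic energy in the gas phase, lowers the barrier, counted from the separated molecules, by 1.1 kcal/mol. For the third single point, going from B3LYP-D3(BJ)/def2-SVP to M06-2X/6-31G(d)//B3LYP-D3(BJ)/def2-SVP, in electronic energy in the gas phase, raises the barrier, counted from the separated molecules, by 3.7 kcal/mol. To end the series, going from B3LYP-D3(BJ)/def2-SVP to ωB97X-D/6-311+G(d,p)//B3LYP-D3(BJ)/def2-SVP, in electronic energy in the gas phase, raises the barrier, counted from the separated molecules, by 7.2 kcal/mol.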